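The case taken up here is a single step between two partners, drawn with labels on the reacting atoms as `[N-:3]=[N+:6]=[O:1].C[C:8]#[C:4]c1ccc(Br)cc1>>C[c:8]1[n:3][n:6][o:1][c:4]1-c1ccc(Br)cc1`. The drawing already gives the neighbourhood of each reacting atom. In the alkyne `C[C:8]#[C:4]c1ccc(Br)cc1` the triple bond joins C8 and C4. C8 carries a methyl group, and C4 carries a phenyl ring with bromine in the para position. The other partner, `[N-:3]=[N+:6]=[O:1]`, is a chain of three atoms, O1, N6 and N3, and carries nothing else. N6 in the middle bears the formal positive charge and N3 at one terminus the formal negative charge, while O1 at the other terminus is formally neutral. As drawn, O1 is paired with C4, the carbon bearing the aryl ring, and N3 with C8, the carbon bearing the methyl group.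

As drawn, from left to right, this step is a 1,3-dipolar cycloaddition of nitrous oxide to an alkyne.

Two bonds form, O1-C4 and N3-C8. They close the ring of `C[c:8]1[n:3][n:6][o:1][c:4]1-c1ccc(Br)cc1`, five atoms in all: C8, N3, N6, O1 and C4. In that drawn ring the methyl group stands on C8 and the bromophenyl ring on C4, while C8 and C4 remain joined to each other, N3 to N6, and N6 to O1.

How high the path climbs and where on it the transition state lies are matters for the calculation. The level is B3LYP-D3(BJ)/def2-SVP in the gas phase and the energies are given in electronic energy, unless something else is named; a barrier is counted from the complex of the two partners. By bond order is meant the Wiberg bond order in the IAO basis, by charge the IAO charge.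

In the calculation, the distances to watch are O1-C4 and N3-C8: once 1% of the stretch of the path in which the bonds change lies behind, the electronic energy at B3LYP-D3(BJ)/def2-SVP in the gas phase has come to 19.4 kcal/mol above the complex of the two partners; O1-C4 measures 2.46 Å (bond order 0.06), N3-C8 measures 2.38 Å (0.07).

Where does the transition state lie? The transition state comes at 31% of the stretch of the path in which the bonds change.

What do O1-C4 and N3-C8 measure at that place on the stretch? Once 31% of the stretch of the path in which the bonds change lies behind, the electronic energy at B3LYP-D3(BJ)/def2-SVP in the gas phase has come to 28.9 kcal/mol above the complex of the two partners; O1-C4 measures 2.20 Å (bond order 0.25), N3-C8 measures 2.01 Å (0.38).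

How high is the climb to it? The calculation gives a barrier above the complex of the two partners, in electronic energy at B3LYP-D3(BJ)/def2-SVP in the gas phase that comes to 28.9 kcal/mol. Right beside it stands a barrier above the complex of the two partners, in electronic energy at ωB97M-V/def2-TZVP//B3LYP-D3(BJ)/def2-SVP in the gas phase that comes to 33.0 kcal/mol.

How far have the two forming bonds come there? At the transition state the two forming bonds stand, on average, at 26% of their change in bond order; under 40% counts as early and over 60% as late, so it is early; the per cent of the stretch measures something else, the place on the way. The path has a single stage.

The same two bonds, O1-C4 and N3-C8, are then the ones to read: once 74% of the stretch of the path in which the bonds change lies behind, the electronic energy at B3LYP-D3(BJ)/def2-SVP in the gas phase has come to 1.2 kcal/mol below the complex of the two partners; O1-C4 measures 1.78 Å (bond order 0.75), N3-C8 measures 1.51 Å (1.03).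

The path goes on beyond the point at 74% of that stretch: the energy there is still 38.1 kcal/mol above the minimum at the product end of the path. In the calculation the step carries a reaction energy of -39.3 kcal/mol between the minima at the two ends of the path, in electronic energy at B3LYP-D3(BJ)/def2-SVP in the gas phase.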